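Which bonds have to be made and broken in `CC(C)(c1cccc(F)c1)[CH:3]=[O+:1][BH3-:8]>>CC(C)(c1cccc(F)c1)[CH2:3][O:1][BH2:8]`, and what does each side of this step look like?

The bond H8-C3 has to be made and the bond B8-H8 has to be broken. As drawn, from left to right, this step is a hydride shift from boron to carbon in the Lewis adduct of a borane and a carbonyl compound. On the left stands the adduct. Its carbonyl carbon C3 carries a double bond to O1, one hydrogen of its own, and a single bond to a carbon bearing two methyl groups and a phenyl ring. That ring has a fluorine meta to the side chain. O1 bears a formal positive charge and is bonded to B8, which bears a formal negative charge and three hydrogens, H8 among them. On the right stands a neutral molecule with no formal charges. The former H8 now stands on C3, which carries two hydrogens and has become a methylene carbon between O1 and the carbon with the two methyl groups. C3-O1 drops to a single bond. O1 has two single bonds, one to C3 and one to B8. B8 has two hydrogens and three bonds in all.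

The comparison is of electronic energies in the gas phase; by reaction energy is meant the difference between the reactant and the product, each at its lowest located minimum; one set of geometries, optimised at B3LYP-D3(BJ)/def2-SVP, serves both levels. This step's reaction energy reads -40.8 kcal/mol at M06-2X/def2-TZVP and -38.3 kcal/mol at ωB97M-V/def2-TZVP; the shift is +2.5 kcal/mol. In this class, with 253 steps counted, the same change of level shifts the reaction energy by +2.2 kcal/mol in the median, by +1.8 kcal/mol to +2.6 kcal/mol in eight of ten; this step is among those counted and lies inside that span. For a further step of this class, add 2.2 kcal/mol to its reaction energy at M06-2X/def2-TZVP to estimate the one at ωB97M-V/def2-TZVP, allowing 0.4 kcal/mol, that span's farthest reach from its median; that margin is on the change of level alone. For this step the rule yields -40.8 kcal/mol plus 2.2 kcal/mol, that is -38.6 kcal/mol, where ωB97M-V/def2-TZVP gives -38.3 kcal/mol; the two values lie 0.3 kcal/mol apart, inside the margin.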